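`CC1(O)C[CH:5](N)[CH:6]1[OH:4]`

The question is which bonds change in this step and how its barrier stands among its like. An amino group sits on C5 and a hydroxyl group, O4-H4, sits on the neighbouring C6 in the reactant `CC1(O)C[CH:5](N)[CH:6]1[OH:4]`, and the step leads to `CC(O)(C[CH2:5]N)[CH:6]=[O:4]`. Its class: steps of two public data sets, computed anew, in which bonds between the same elements form, break and change their order in the same pattern. The reactant is a four-membered carbon ring. C5 and C6 are bonded to each other as ring neighbours. C5 carries the amino group and one hydrogen, and its other ring neighbour is a methylene group. C6 carries O4 and one hydrogen, and its other ring neighbour is the fourth ring carbon. That fourth carbon is quaternary: it bears a methyl group and a second hydroxyl group, and it is bonded to the methylene group and to C6. The reacting atoms are C5, C6, O4 and H4. Two bonds break and one forms, and a fourth bond changes its order. C5-C6 breaks, and this opens the ring. O4-H4 breaks and C5-H4 forms, so H4 passes from the oxygen to C5. C6-O4 rises to a double bond. At the saddle point the reacting atoms form a ring of four atoms. The product is an open chain in which C6 and O4 make up an aldehyde group on the quaternary carbon, and C5 now bears two hydrogens beside its amino group. The methyl group, the hydroxyl group on the quaternary carbon and the amino group keep their places as drawn. Counted from the minimum at the reactant end of the path: electronic energies, gas phase, geometries from B3LYP-D3(BJ)/def2-SVP throughout. This step's barrier is 72.7 kcal/mol at B3LYP/def2-SVP and 72.5 kcal/mol at B3LYP-D3(BJ)/def2-SVP: it moves by -0.2 kcal/mol. For that change the class's median is 0.0 kcal/mol over 194 steps computed alike; eight of ten lie between -0.4 kcal/mol and +0.4 kcal/mol; this step lies inside that span. Between B3LYP/def2-SVP and B3LYP-D3(BJ)/def2-SVP the class's median move is small, 0.0 kcal/mol: on a next step of this class computed alike it is the allowance that counts: 0.4 kcal/mol around the barrier at B3LYP/def2-SVP with the median added, as in eight of ten or more of these steps. For this step the sum is 72.7 kcal/mol and the barrier at B3LYP-D3(BJ)/def2-SVP 72.5 kcal/mol: 0.2 kcal/mol apart, within the allowance; with nothing added the two barriers lie 0.2 kcal/mol apart; this step is itself among the 194 steps counted.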